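Which groups sit on or next to the reacting atoms? The step as drawn is `C[N+:6](=[CH2:7])[N-:4]C(=O)C(F)(F)F.CO/[CH:2]=[CH:5]/C>>CO[C@H:2]1[CH2:7][N:6](C)[N:4](C(=O)C(F)(F)F)[C@@H:5]1C`.

As drawn, from left to right, this step is a 1,3-dipolar cycloaddition of an azomethine imine to an alkene.

What does the azomethine imine bring? In `C[N+:6](=[CH2:7])[N-:4]C(=O)C(F)(F)F` the carbon end, C7, is a methylene group joined by a double bond to N6. N6 carries a methyl group and the formal positive charge, and it is bonded to N4. N4 carries the formal negative charge and a trifluoroacetyl group, whose carbonyl carbon bears the trifluoromethyl group.

What does the alkene bring? In `CO/[CH:2]=[CH:5]/C` the double bond runs between C2 and C5 and is drawn trans. Each of these two carbons carries one hydrogen. C2 carries a methoxy group through its oxygen, and C5 carries a methyl group.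

Which bonds change? Two bonds form. C7-C2 forms between the methylene end and the carbon with the methoxy group. N4-C5 forms between the nitrogen with the trifluoroacetyl group and the carbon with the methyl group. C7-N6 drops to a single bond, and C2-C5 drops to a single bond.

What does the product look like? The structure `CO[C@H:2]1[CH2:7][N:6](C)[N:4](C(=O)C(F)(F)F)[C@@H:5]1C` has a ring of five atoms, in the sequence C2, C7, N6, N4, C5. It carries no formal charges, and C2 and C5 are stereocentres.

The structures are the gas-phase ones throughout, and a solvent model is laid on them in single-point calculations; every barrier here is an electronic energy at B3LYP-D3(BJ)/def2-SVP; as its zero a barrier has the separated molecules. For this step a barrier of 9.9 kcal/mol in the gas phase stands beside one of 11.9 kcal/mol in a conductor-like polarizable continuum model of toluene; the shift with the change of medium is +2.0 kcal/mol. In the class as counted, 222 steps, the same change of medium shifts the barrier by +1.6 kcal/mol in the median, and by +0.8 kcal/mol to +2.6 kcal/mol in eight of ten; this step, itself counted, lies within that span. With a further step of the class in view, its barrier in the gas phase plus 1.6 kcal/mol stands for the one in the conductor-like model of toluene; the margin on that is 1.0 kcal/mol (so far does the span reach from its median); the margin is on the shift alone, not on how true the continuum model is; more than half of the median shift is margin here (1.0 kcal/mol of 1.6 kcal/mol): the direction carries to a further step, the size much less so. Carried out on this step, the rule gives 9.9 kcal/mol plus 1.6 kcal/mol, that is 11.5 kcal/mol, beside 11.9 kcal/mol computed in the conductor-like model of toluene; the gap, 0.4 kcal/mol, lies inside the margin; with nothing added the gap would be 2.0 kcal/mol. The transition state computed for this step is the endo one; the exo one lies lower in energy. Endo and exo go by the alkene's methyl group here, and not by its ether group. With the geometries unchanged, a better level, ωB97M-V/def2-TZVP, gives this step a gas-phase barrier of 17.3 kcal/mol.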